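Student: How close can one get to the transition state of this allyl shift from the drawing alone, and how high is its barrier?

Let us begin where the forecaster began, with nothing but the two structures. The forecaster thought at once of a six-electron pericyclic shift that would run in one go. The reactant is `[CH2:6]=[CH:4][CH2:11][O:10][c:2]1[cH:9][cH:7][cH:1]c(Cl)c1` and the product is `[CH2:11]=[CH:4][CH2:6][C@@H:9]1[CH:7]=[CH:1]C(Cl)=C[C:2]1=[O:10]`. In the drawings the allyl group hangs on O10 through C11. In the product it hangs on the ring carbon C9 through its other end, C6. The bond O10-C11 breaks and the bond C9-C6 forms. C4-C6 drops to a single bond, C4-C11 and C2-O10 rise to double bonds, and the ring is left as a cyclohexadienone. The six reacting atoms close a ring at the transition state, and the shape asked about is the boat.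

Now the reasoning toward the guesses. The forecaster reasoned that the ring would have to give up its special stability, and it expected the step to cost energy for that. It thought the chlorine, which stands across the ring from C9, should matter very little for the barrier. The forecaster held that the boat would put the allyl fragment eclipsed over the ring carbons, and it expected poorer overlap at the two ends. It expected the boat to lie several units of energy above the chair, and it judged that the chair of such an ether would already be costly. On geometry, the forecaster expected two long partial bonds of nearly equal length, and it guessed that the forming carbon-carbon bond would be the slightly longer one. As for position along the path, the forecaster judged that the reorganisation of the bonds should stand about midway.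

Turn to the calculation, geometry first. The saddle point it finds has C9-C6 at 2.27 Å and O10-C11 at 2.20 Å at the transition state. For scale, the calculation gives O10-C11 measuring 1.42 Å at the reactant end of the path, and it gives C9-C6 measuring 1.57 Å at the product end of the path. How far has each bond come? A word on the measures: bond orders are Wiberg bond orders in the IAO basis and charges are IAO charges, at B3LYP-D3(BJ)/def2-SVP. By these measures, O10-C11 has covered 74% of the way to its product bond order at the transition state, while C9-C6 has covered 36% of the way to its product bond order. The calculation also finds that on average the two forming and breaking bonds stand at 55% of their change in bond order. On the course of the reaction, the path has a single stage.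

Then the energy, and a convention is needed here: energies are given in electronic energy at M06-2X/def2-TZVP//B3LYP-D3(BJ)/def2-SVP in the gas phase, unless something else is named, and a barrier is counted from the minimum at the reactant end of the path. The calculation gives a 45.6 kcal/mol barrier in electronic energy above the minimum at the reactant end of the path at M06-2X/def2-TZVP//B3LYP-D3(BJ)/def2-SVP in the gas phase. For the whole step it gives a reaction energy of 13.0 kcal/mol in electronic energy between the minima at the two ends of the path at M06-2X/def2-TZVP//B3LYP-D3(BJ)/def2-SVP in the gas phase.

Now we can go through the guesses one at a time. On the new carbon-carbon bond, the blind forecast of 2.25 Å for C9-C6 at the transition state came out 0.02 Å too short, which counts as a hit. On the bond to oxygen, the forecast of 2.18 Å for O10-C11 came out 0.02 Å too short, which counts as a hit. On the place of the saddle point along the path, the blind forecast that the transition state would be central holds: this is a central transition state. On the height of the climb, the blind forecast of 38.0 kcal/mol for the barrier in electronic energy above the minimum at the reactant end of the path at M06-2X/def2-TZVP//B3LYP-D3(BJ)/def2-SVP in the gas phase came out 7.6 kcal/mol too low.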